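I look at the bonds in `CC(C)O[C:5](/[CH:1]=[CH:3]\[CH:2]=[CH:6]\C)=[C:8]=O>>CC(C)O[C:5]1=[CH:1][CH:3]=[CH:2][C@H:6](C)[C:8]1=O`. One bond has to be made: C8-C6 forms. No bond has to break outright. The rest is reshuffling along the chain. C5-C1 rises to a double bond. C3-C2 rises to a double bond. C8-C5 drops to a single bond. C1-C3 drops to a single bond. C2-C6 drops to a single bond.

Now I walk the chain atom by atom. C5 carries the isopropoxy group. C8 carries the oxygen. C6 carries the methyl group. The carbons C1, C3 and C2 keep their hydrogens. C8, C5, C1, C3, C2 and C6 form one open chain, and its two ends are C8 and C6. The product as drawn has a six-membered ring.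

The step drawn here, read from left to right, is a six-electron ring closure of a dienylketene to a cyclohexa-2,4-dienone.

That settles what happens. It leaves me with questions about one saddle point. How high is it? Which number do I call the barrier, when one saddle point can carry several? How far does that number move when the method changes and the geometry stays?

I fix the counting now. Barriers are counted from the reactant at its lowest located minimum; unless something else is named they are given in electronic energy, in the gas phase, at ωB97M-V/def2-TZVP//B3LYP-D3(BJ)/def2-SVP. On that footing the calculation finds a barrier of 7.2 kcal/mol in electronic energy above the reactant at its lowest located minimum at ωB97M-V/def2-TZVP//B3LYP-D3(BJ)/def2-SVP in the gas phase.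

That is one number. Next I hold the optimised structures fixed and swap only the method on top of them. The barrier in electronic energy above the reactant at its lowest located minimum in the gas phase, always with the saddle point and the minima on both sides as optimised at B3LYP-D3(BJ)/def2-SVP, comes to 5.7 kcal/mol at B3LYP-D3(BJ)/def2-SVP, 5.3 kcal/mol at B3LYP-D3(BJ)/6-31G(d), 7.7 kcal/mol at M06-2X/6-311+G(d,p), 8.2 kcal/mol at M06-2X/def2-TZVP and 7.2 kcal/mol at ωB97M-V/def2-TZVP. Now I take the swaps one at a time, each against the method of the geometry itself. In the first swap, going from B3LYP-D3(BJ)/def2-SVP to B3LYP-D3(BJ)/6-31G(d)//B3LYP-D3(BJ)/def2-SVP, in electronic energy in the gas phase, moves the barrier, counted from the reactant at its lowest located minimum, by 0.4 kcal/mol, which counts as about the same. In the second swap, going from B3LYP-D3(BJ)/def2-SVP to M06-2X/6-311+G(d,p)//B3LYP-D3(BJ)/def2-SVP, in electronic energy in the gas phase, raises the barrier, counted from the reactant at its lowest located minimum, by 2.0 kcal/mol. In the third swap, going from B3LYP-D3(BJ)/def2-SVP to M06-2X/def2-TZVP//B3LYP-D3(BJ)/def2-SVP, in electronic energy in the gas phase, raises the barrier, counted from the reactant at its lowest located minimum, by 2.5 kcal/mol.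

That covers the climb. I turn to where the step leads. The path ends at a reaction energy of -35.1 kcal/mol in electronic energy between the minima at the two ends of the path at B3LYP-D3(BJ)/def2-SVP in the gas phase. The step has a reaction energy of -35.8 kcal/mol in electronic energy between the minima at the two ends of the path at ωB97M-V/def2-TZVP//B3LYP-D3(BJ)/def2-SVP in the gas phase.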